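Bonds to make in `C[C:4]#[N+:6][S-:9].C1CC[C:2](=[O:7])C1>>C[C:4]1=[N:6][S:9][C:2]2(CCCC2)[O:7]1`: C4-O7 and S9-C2; bonds that stay but end one order down: C4-N6 and O7-C2. As drawn, from left to right, this step is a 1,3-dipolar cycloaddition of a nitrile sulfide to a carbonyl group.

Start with the nitrile sulfide, a chain of four heavy atoms. A methyl group stands on C4, C4 is triple-bonded to N6, and N6 is bonded to the terminal sulfur S9. As drawn, N6 carries the formal plus charge and S9 the formal minus charge. C4 has the methyl group as its one substituent, and S9 has N6 as its one neighbour, so the two ends of the dipole are C4 and S9.

The partner is cyclopentanone, a five-membered carbon ring with C2 as its carbonyl carbon and O7 as a terminal oxygen double-bonded to C2. Two ring methylene groups flank C2, and two further methylene groups complete the ring. C2 carries no hydrogen.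

Pairing, for my own later reference: the carbon end C4 goes to the oxygen O7, and the sulfur end S9 goes to the carbonyl carbon C2. O7-C2 drops to a single bond. C4-N6 is triple on the left and double on the right. The methyl group and the four methylene carbons keep their bonds as drawn.

New in the product, drawn neutral: a five-membered ring of O7, C4, N6, S9 and C2. C4 now bears the methyl group, O7 and the double bond to N6. C2 is a spiro carbon shared with the cyclopentane ring, and it now bears O7 and S9 beside its two methylene neighbours.

Gas phase, electronic energies, barriers from the separated molecules; the geometries come from B3LYP-D3(BJ)/def2-SVP. At B3LYP-D3(BJ)/def2-SVP this step's barrier is 4.4 kcal/mol, at ωB97M-V/def2-TZVP 7.2 kcal/mol: a move by +2.8 kcal/mol. The 35 steps of its class computed alike show +2.9 kcal/mol in the median for that change, eight of ten between +2.0 kcal/mol and +3.9 kcal/mol: this step lies inside that span. For a next step of this class computed alike: add the class's median to the barrier at B3LYP-D3(BJ)/def2-SVP and allow for 1.0 kcal/mol: in eight of ten or more of these steps the sum lay that near the barrier at ωB97M-V/def2-TZVP. For this step too the sum came within the allowance: 7.3 kcal/mol, 0.1 kcal/mol from its barrier at ωB97M-V/def2-TZVP; with nothing added the two barriers lie 2.8 kcal/mol apart; this step is itself among the 35 steps counted.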